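`[CH:6]#[N+:1][CH2-:7].CC(C)OC[C:9]#[CH:3]`

Two carbon ends flank the central nitrogen N1 of `[CH:6]#[N+:1][CH2-:7]`. C6 carries one hydrogen and is drawn with a triple bond to N1, and C7 is a methylene end with the formal negative charge, while N1 bears the formal positive charge. In `CC(C)OC[C:9]#[CH:3]` the triple bond joins C3, which carries only a hydrogen, to C9, which carries the isopropoxymethyl group: a methylene, then an ether oxygen, then an isopropyl group. Each of the two molecules thus offers two distinct carbon ends, so two pairings are possible, and two new carbon-carbon bonds form in either one.

Path 1 joins C6 to C3 and C7 to C9, as drawn in `[CH:6]#[N+:1][CH2-:7].CC(C)OC[C:9]#[CH:3]>>CC(C)OC[C:9]1=[CH:3][CH:6]=[N:1][CH2:7]1`, and its product is `CC(C)OC[C:9]1=[CH:3][CH:6]=[N:1][CH2:7]1`. Path 2 joins C6 to C9 and C7 to C3, as drawn in `[CH:6]#[N+:1][CH2-:7].CC(C)OC[C:9]#[CH:3]>>CC(C)OC[C:9]1=[CH:3][CH2:7][N:1]=[CH:6]1`, and its product is `CC(C)OC[C:9]1=[CH:3][CH2:7][N:1]=[CH:6]1`. Each product holds a five-membered ring with the nitrogen inside it and the isopropoxymethyl group outside it. In both products C9 and C3 share a double bond, and so do C6 and N1. The two rings differ in the neighbours of C9: the methylene C7 in the product of path 1, and C6 in the product of path 2.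

One would expect electrons to flow from the three-atom molecule into the alkyne, with C7 making the decisive bond. The forecaster reasoned that the isopropoxymethyl group would leave C9 the less accessible and less accepting end of the triple bond. C3 should then offer the open approach and the larger accepting coefficient. C7 should seek C3, and C6 should tolerate C9. Path 1 should go against both considerations, with C7 sent to the substituted carbon and C6 to the terminal one. The forecaster expected that path 2 would have the lower barrier.

Barriers are counted from the separated molecules; unless something else is named they are given in electronic energy, in the gas phase, at ωB97M-V/def2-TZVP//B3LYP-D3(BJ)/def2-SVP. Concerning the two barriers, the blind forecast that path 2 would have the lower barrier does not hold: the barrier in electronic energy above the separated molecules at ωB97M-V/def2-TZVP//B3LYP-D3(BJ)/def2-SVP in the gas phase on path 2, 6.9 kcal/mol, and that on path 1, 7.9 kcal/mol, are about the same.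

The two saddle points can now be taken one at a time. The bond orders are of Wiberg's kind, in the IAO basis and the charges are IAO charges, at B3LYP-D3(BJ)/def2-SVP. In the optimised structure for the pairing of C6 with C3 and of C7 with C9, the two forming bonds have made 20% of their change in bond order on average at the transition state of path 1, and C6-C3 and C7-C9 are about equally far along at the transition state of path 1. For the other pairing, of C6 with C9 and of C7 with C3, the two forming bonds have made 20% of their change in bond order on average at the transition state of path 2. The transition state is early in both paths.

With both structures in view, the energies can be set against each other. The barrier in electronic energy above the separated molecules at ωB97M-V/def2-TZVP//B3LYP-D3(BJ)/def2-SVP in the gas phase of path 1 and that of path 2 lie 1.0 kcal/mol apart, which counts as about the same. In the calculation, path 2 and path 1 lie too close to name a winner.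

What remains is the comparison of the two saddle points, one question at a time. On the balance between the two forming bonds, the synchronicity at the transition state of path 2, 0.92, is smaller than that at the transition state of path 1, 0.99. The four reacting carbons can then be compared atom by atom. At C6, the charge on C6 at the transition state of path 2, -0.14 e, is more negative than that at the transition state of path 1, -0.11 e. The methylene end C7 carries -0.24 e on C7 at the transition state of path 1, and the same atom carries -0.22 e on C7 at the transition state of path 2. On the alkyne, the terminal carbon C3 carries -0.23 e on C3 at the transition state of path 1, and on the other pairing it carries -0.27 e on C3 at the transition state of path 2. The substituted carbon C9 carries -0.09 e on C9 at the transition state of path 1, and on the other pairing it carries -0.05 e on C9 at the transition state of path 2.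

The two ring products can be set side by side as well: the reaction energy in electronic energy between the separate, relaxed molecules of the two sides at ωB97M-V/def2-TZVP//B3LYP-D3(BJ)/def2-SVP in the gas phase on path 2, -96.5 kcal/mol, and that on path 1, -96.8 kcal/mol, are about the same. A second pair of barriers stands beside the first: the barrier in electronic energy above the separated molecules at B3LYP-D3(BJ)/def2-SVP in the gas phase on path 2, 4.7 kcal/mol, and that on path 1, 5.5 kcal/mol, are about the same.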